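At the reactant end of the path only the drawing is needed, so start with what can be checked in it. The step as drawn is `CC(C)[C@@H:9]1[C:5](=O)[CH:3]=[C:7]1C(F)(F)F>>CC(C)/[CH:9]=[C:7](/C(F)(F)F)[CH:3]=[C:5]=O`. On the left stands a ring of four carbons. C5 carries the carbonyl oxygen, C3 carries a hydrogen and is double-bonded to C7, and C7 bears the trifluoromethyl group. C9 bears a hydrogen and the isopropyl group and is bonded to both C5 and C7. On the right the chain runs from the isopropyl group through C9, double-bonded to C7, which still bears the trifluoromethyl group, to C3 and on to C5, which has double bonds to C3 and to oxygen. The step drawn here, read from left to right, is an electrocyclic ring opening of a cyclobutenone to a vinylketene.

Now compare the two sides, bond by bond. C5-C9 breaks, and no bond forms between atoms that were apart. C5-C3 rises to a double bond. C7-C9 rises to a double bond. C3-C7 drops to a single bond.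

What has to be known beyond this? Is the path one climb, or does an intermediate stand on it? How high is the barrier? Where does the transition state lie? And where does the product end stand relative to the reactant end? A drawing gives none of these answers, so each waits for its number.

The shape of the path comes before any height. The path runs in one stage.

Heights need a convention of their own. What follows is electronic energy at B3LYP-D3(BJ)/def2-SVP in the gas phase wherever nothing else is named, with each barrier counted from the minimum at the reactant end of the path. A bond's progress needs a measure as well: by bond order is meant the Wiberg bond order in the IAO basis.

The atoms to watch are C5 and C9, the pair whose bond has to go. What do the length and bond order of C5-C9 show partway up the climb? 48% into the stretch of the path in which the bonds change, the electronic energy at B3LYP-D3(BJ)/def2-SVP in the gas phase stands at 28.3 kcal/mol above the minimum at the reactant end of the path; C5-C9 is 2.08 Å long (bond order 0.48).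

That is one place on the path, and it need not be the top. Where, then, is the top? The transition state comes at 54% of the stretch of the path in which the bonds change. How does that place count when judged by the bonds? Judged by how far the bond changes have come, the transition state is central.

And the height? In the calculation the climb to the transition state comes out as a 28.6 kcal/mol barrier in electronic energy above the minimum at the reactant end of the path at B3LYP-D3(BJ)/def2-SVP in the gas phase, and beside it stands a 31.4 kcal/mol barrier in electronic energy above the minimum at the reactant end of the path at ωB97M-V/def2-TZVP//B3LYP-D3(BJ)/def2-SVP in the gas phase.

Height leaves the other side of the transition state open. The pair C5 and C9 comes next, at a place beyond it. 77% into the stretch of the path in which the bonds change, the electronic energy at B3LYP-D3(BJ)/def2-SVP in the gas phase stands at 23.9 kcal/mol above the minimum at the reactant end of the path; C5-C9 is 2.35 Å long (bond order 0.20). At 77% of that stretch the path is not yet at its end: the energy there lies 29.6 kcal/mol above the minimum at the product end of the path. The step has a reaction energy of -5.7 kcal/mol in electronic energy between the minima at the two ends of the path at B3LYP-D3(BJ)/def2-SVP in the gas phase.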